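Look first at what sits around the reacting atoms in this reaction: `C/[C:3]([CH3:6])=[C:1](\c1cc(F)cc(F)c1)[CH:7]=[O:8]>>C[C:3](=[CH2:6])/[C:1](c1cc(F)cc(F)c1)=[CH:7]\[OH:8]`. C1 carries the difluorophenyl ring and the aldehyde group, made up of C7 and O8. C1 is double-bonded to C3, and C3 carries two methyl groups. One of them is C6, which holds H6. What has to happen? The C6-H6 bond breaks and the H6-O8 bond forms. Along the chain between them, C6-C3 rises to a double bond, C3-C1 drops to a single bond, C1-C7 rises to a double bond, and C7-O8 drops to a single bond.

The step drawn here, read from left to right, is a [1,5] sigmatropic shift of hydrogen from a methyl group, cis to the carbonyl group, to the oxygen of an enone or enal, giving a dienol.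

How much should that cost you? The forecaster reasoned that the product trades a strong carbon-oxygen double bond for a carbon-carbon double bond and an oxygen-hydrogen bond. It thought that trade would be costly. The forecaster expected the conjugated diene of the product to recover some of that cost. It concluded that the step should be uphill.

And the barrier? The forecaster reasoned that a strong carbon-hydrogen bond would have to partly break in a cyclic geometry. It judged that the difluorophenyl ring on C1 should not stabilize that geometry well. It expected the uphill character of the step to raise the transition state further.

Now to the calculation. The setting, unless another is named: electronic energy, ωB97M-V/def2-TZVP//B3LYP-D3(BJ)/def2-SVP, the gas phase, with a barrier measured from the reactant at its lowest located minimum. How high is the climb? The calculation gives a 28.4 kcal/mol barrier at ωB97M-V/def2-TZVP//B3LYP-D3(BJ)/def2-SVP in the gas phase, in electronic energy, above the reactant at its lowest located minimum. The blind forecast of 35.0 kcal/mol for the barrier in electronic energy above the reactant at its lowest located minimum at ωB97M-V/def2-TZVP//B3LYP-D3(BJ)/def2-SVP in the gas phase was 6.6 kcal/mol too high.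

Does that number stay put when you change the kind of energy? Start with the vibrations. Zero-point energy is the vibrational energy a molecule keeps even in its lowest state, and a bare electronic energy leaves it out. Once you count it, you are looking at a 26.0 kcal/mol barrier at ωB97M-V/def2-TZVP//B3LYP-D3(BJ)/def2-SVP in the gas phase, in electronic energy with zero-point energy, above the reactant at its lowest located minimum. The next stop on the ladder is a 25.3 kcal/mol barrier at ωB97M-V/def2-TZVP//B3LYP-D3(BJ)/def2-SVP in the gas phase, in enthalpy, above the reactant at its lowest located minimum. One stop on, you reach a 27.1 kcal/mol barrier at ωB97M-V/def2-TZVP//B3LYP-D3(BJ)/def2-SVP in the gas phase, in free energy (harmonic, 1 atm), above the reactant at its lowest located minimum. What does the standard state do? Its other choice gives you a 27.1 kcal/mol barrier at ωB97M-V/def2-TZVP//B3LYP-D3(BJ)/def2-SVP in the gas phase, in free energy (harmonic, 1 M), above the reactant at its lowest located minimum. And the low modes? Their treatment leaves you with a 26.8 kcal/mol barrier at ωB97M-V/def2-TZVP//B3LYP-D3(BJ)/def2-SVP in the gas phase, in free energy (low modes after Grimme, 1 atm), above the reactant at its lowest located minimum. The final stop is a 26.8 kcal/mol barrier at ωB97M-V/def2-TZVP//B3LYP-D3(BJ)/def2-SVP in the gas phase, in free energy (low modes after Grimme, 1 M), above the reactant at its lowest located minimum.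

Where does the step lead? The path ends with a reaction energy of 6.5 kcal/mol at ωB97M-V/def2-TZVP//B3LYP-D3(BJ)/def2-SVP in the gas phase, in electronic energy, between the minima at the two ends of the path. The same path carries a reaction energy of 7.6 kcal/mol at B3LYP-D3(BJ)/def2-SVP in the gas phase, in electronic energy, between the minima at the two ends of the path. The step as a whole shows a reaction energy of 6.4 kcal/mol at ωB97M-V/def2-TZVP//B3LYP-D3(BJ)/def2-SVP in the gas phase, in electronic energy, between the reactant and the product, each at its lowest located minimum. As to the energy of the product, the blind forecast of 10.0 kcal/mol for the reaction energy in electronic energy between the reactant and the product, each at its lowest located minimum at ωB97M-V/def2-TZVP//B3LYP-D3(BJ)/def2-SVP in the gas phase was 3.6 kcal/mol too high.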